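In `CC(=O)OC[C:13]1=[CH:2][CH:12]=[C:10](C)[CH2:4][CH2:3]1.Cl[C:7]#[CH:11]>>CC(=O)OC[c:13]1[cH:2][cH:12][c:10](C)[cH:4][cH:3]1.Cl[CH:7]=[CH2:11]`, two bonds have to be made, H4-C11 and H3-C7, and two have to be broken, H4-C4 and C3-H3. As drawn, from left to right, this step is a transfer of two hydrogens from a cyclohexadiene to an alkyne, drawn as one step. The cyclohexadiene `CC(=O)OC[C:13]1=[CH:2][CH:12]=[C:10](C)[CH2:4][CH2:3]1` is a six-membered ring of C13, C2, C12, C10, C4 and C3. Its two drawn double bonds are C13-C2 and C12-C10, joined through the single bond C2-C12. C3 and C4 are the two saturated ring carbons; they are neighbours, joined by the single bond C4-C3, and each carries two hydrogens. H3 is one of the pair on C3, and H4 is one of the pair on C4. C13 stands next to C3 and carries the acetoxymethyl group, a methylene linked through oxygen to an acetyl group. C10 stands next to C4 and carries a methyl group. The alkyne `[CH:11]#[C:7]Cl` is chloroacetylene: C7 bears the chlorine, C11 bears a hydrogen, and C11-C7 is a triple bond. Of these two carbons, the chlorine-bearing C7 takes H3 and C11 takes H4. The six-membered ring is a benzene ring in `CC(=O)OC[c:13]1[cH:2][cH:12][c:10](C)[cH:4][cH:3]1`, where C3 and C4 each bear one hydrogen. The other product, `[CH2:11]=[CH:7]Cl`, is chloroethene, with C11-C7 a double bond, C7 bearing chlorine and the former H3, and C11 bearing the former H4 as well as its own hydrogen. Gas phase, electronic energies, barriers from the separated molecules; the geometries come from B3LYP-D3(BJ)/def2-SVP. This step's barrier reads 19.8 kcal/mol at B3LYP-D3(BJ)/def2-SVP and 24.5 kcal/mol at B3LYP-D3(BJ)/def2-TZVP, a move by +4.7 kcal/mol. The moves of 46 steps computed alike in its class have the median +3.8 kcal/mol; between +3.4 kcal/mol and +4.2 kcal/mol fall eight of ten moves: this step lies over the upper end of that span. For a next step of this class computed alike, add the class's median to its barrier at B3LYP-D3(BJ)/def2-SVP and allow 0.4 kcal/mol either way for the barrier at B3LYP-D3(BJ)/def2-TZVP: in the class itself that held for eight of ten or more of the steps. Before anything is added, this step's two barriers stand 4.7 kcal/mol apart; the sum comes to 23.6 kcal/mol with the median, 0.9 kcal/mol away: outside the allowance. This step is one of the 46 steps counted. This step's barrier is better taken from ωB97M-V/def2-TZVP, which on the same geometries gives 31.8 kcal/mol.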